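The bonds that have to be made and broken run between the labelled atoms of `C[C@@H:9]1[O:5][C:6](=O)[CH2:8][CH:7]=[C:4]1c1ccc(Cl)cc1>>C/[CH:9]=[C:4](/c1ccc(Cl)cc1)[CH:7]=[CH2:8].O=[C:6]=[O:5]`. As drawn, from left to right, this step is a retro-hetero-Diels-Alder loss of carbon dioxide from a 3,6-dihydro-2-pyranone to a diene.

Two ring bonds have to break: C8-C6 and C9-O5. Nothing new forms between atoms that start apart; the remaining four changes are changes of bond order among atoms already joined. The reactant is a six-membered cyclic ester, and its ring reads O5, C6, C8, C7, C4, C9 and back to O5. C6 is the carbonyl carbon: it carries the exocyclic oxygen and is joined to the ring oxygen O5 and to the methylene carbon C8. C8 carries two hydrogens and links C6 to C7. C7 carries one hydrogen and is double-bonded to C4, which carries the para-chlorophenyl group. C9 sits between C4 and O5; it carries a methyl group and one hydrogen and is the one stereocentre of the reactant as drawn.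

Breaking C8-C6 takes the carbonyl carbon off the carbon chain. Breaking C9-O5 takes the ring oxygen off the same chain. O5-C6 rises to a double bond, and C6 ends up bearing two oxygens and nothing else. On the four-carbon side, C7-C4 drops to a single bond, C8-C7 rises to a double bond and C4-C9 rises to a double bond.

The products are `O=C=O` and the open-chain diene `[CH2:8]=[CH:7]/[C:4](=[CH:9]\C)c1ccc(Cl)cc1`: C8 is now a methylene end, the stereocentre at C9 is gone, and the methyl group and the chlorophenyl group stand on opposite sides of the C4-C9 double bond as drawn.

B3LYP-D3(BJ)/def2-SVP, gas phase, for energies, geometries and harmonic frequencies alike; in this class one molecule passes through the saddle point, and both barriers count from the reactant at its lowest located minimum. Vibrations keep half a quantum each even at absolute zero: the zero-point energy; its change on the way to the saddle point goes into the barrier. In electronic energy 44.8 kcal/mol, with zero-point energy 42.1 kcal/mol: this reaction's correction comes to -2.7 kcal/mol. Over 491 counted reactions of the class: a median of -2.5 kcal/mol, -2.8 kcal/mol to -2.1 kcal/mol for four in five. A margin of 0.4 kcal/mol around the electronic barrier less 2.5 kcal/mol took in at least four in five of these reactions: keep it for a further reaction. Here: 44.8 kcal/mol less 2.5 kcal/mol leaves 42.3 kcal/mol, against 42.1 kcal/mol computed: 0.2 kcal/mol apart, inside the margin.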